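I look at the drawing: `c1cccc2n[c:3](c(cc12)[C@@H]1N(C(CS1)=O)c1ccc(F)cc1)[Cl:8].C[S-:7]>>Fc1ccc(cc1)N1C(CS[C@@H]1c1cc2c(cccc2)n[c:3]1[S:7]C)=O.[Cl-:8]`. The forecaster thought at once of the ring nitrogen. It reasoned that this nitrogen would take up negative charge as S7 bound to C3. It reasoned that the fused benzo ring would spread that charge further. The drawing shows an attack by an anionic nucleophile at an aromatic carbon that carries a halogen.

I commit to what the drawing itself shows. C3 carries Cl8 and stands next to the ring nitrogen. The methanethiolate carries its negative charge on S7. C3-S7 forms and C3-Cl8 breaks. The substrate also carries a five-membered ring holding sulfur, nitrogen and a carbonyl group, with a fluorophenyl group on that nitrogen.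

Back to the forecaster, and to the height of the barrier. The forecaster judged chloride a fairly good leaving group. It argued that the methine hydrogen and the fluorophenyl hydrogens would hold the anion in the reactants. It reasoned that this hold would be largely lost as charge moved into the ring. It expected a barrier above that of a nitro-activated ring and below that of an unactivated aryl chloride.

Then the lengths. The forecaster reasoned that sulfur and chlorine were both large third-row atoms. It expected both partial bonds at the transition state to be long and of similar length. It pictured C3-Cl8 as stretched there and C3-S7 as partly made.

I stop there and turn to the calculation. Energies and geometries were produced by the neural network potential OrbMol v2. Gas-phase electronic energy is meant, counted from the complex of both partners.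

I begin with the energy of the whole step. I write down a reaction energy of -27.8 kcal/mol, from start to end of the path, where the products lie together as one complex. Next comes a 5.0 kcal/mol barrier. The blind guess of 16.0 kcal/mol for the barrier lies 11.0 kcal/mol over the calculated value. The start is one located arrangement of the partners, in one conformer, which need not be the lowest.

Now the bonds. Wiberg bond orders and charges come from GFN2-xTB. At the transition state I have C3-S7 with a bond order of 0.47 at the saddle and C3-Cl8 with a bond order of 0.87.

I take the new bond. In the product I find C3-S7 of length 1.78 Å at the end of the path. The saddle point has C3-S7 measuring 2.27 Å at the transition state. The forecast of 2.18 Å for C3-S7 is 0.09 Å shorter than the calculated value.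

I take the bond to chlorine. In the reactant I find C3-Cl8 at 1.74 Å at the reactant end of the path. The saddle point has a C3-Cl8 separation of 1.82 Å at the saddle. The forecast of 2.08 Å for C3-Cl8 is 0.26 Å longer than the calculated value. The potential mimics ωB97M-V/def2-TZVPD. To agree with DFT on like steps, the energy of the saddle point was lowered by three tenths of a kcal/mol.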